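The forecaster had the two drawn structures, the list of bonds that change, and the name of the method. It had no energy, no distance and no bond order from the calculation.

What do the structures show? The reactant `C=N[C:8](=[O:7])[CH:1](O)[CH:3]=C` is an open chain. C1 carries a hydroxyl group and the vinyl carbon C3, and it is joined to the carbonyl carbon C8, which bears O7 and the imine nitrogen. In the product `C=N[C:8]1([CH:3]=C)[O:7][CH:1]1O`, C8, O7 and C1 make up a three-membered ring, and the vinyl group now stands on C8. So C8-C3 forms, C1-O7 forms and C1-C3 breaks, while C8-O7 drops to a single bond. The four atoms C1, C3, C8 and O7 are the ones that react.

How high did the forecaster think the climb would be? The forecaster reasoned that a whole carbon-carbon single bond has to be cut, that a carbonyl group is given up, and that a small ring has to be built. It thought that the vinyl group could bridge between C1 and C8 during its shift, and that the hydroxyl group on C1 could help the departure of C3. The forecaster concluded that these aids would leave the barrier high all the same.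

Where on the path did it put the saddle point? The forecaster argued that the product should lie above the reactant, so that the transition state should be late. The forecaster pictured a geometry that would look like the closed ring. It expected C1-O7 to be only somewhat stretched beyond its final value. It expected C8-C3 to be the longer of the two forming bonds, since the vinyl group was thought to arrive through a bridged arrangement.

Now the calculation, beginning with geometry. The optimised saddle point has the reacting atoms in a ring of four, and it carries a single imaginary frequency of 478i cm-1.

How long is the new carbon-carbon bond there? The structure has C8-C3 measuring 1.61 Å at the transition state, to be set beside C8-C3 measuring 1.49 Å at the product end of the path. The blind forecast of 2.05 Å for C8-C3 at the transition state is 0.44 Å longer than the calculated value.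

And the ring-closing bond? The same structure shows C1-O7 measuring 2.31 Å, while the closed ring has C1-O7 measuring 1.41 Å at the product end of the path. On this distance, the blind forecast of 1.62 Å for C1-O7 at the transition state is 0.69 Å shorter than the calculated value.

What of the bond that is given up? The path starts with C1-C3 measuring 1.51 Å at the reactant end of the path and reaches C1-C3 measuring 2.19 Å at the transition state.

How far has each bond come? A convention is needed for that: the charges are IAO charges and the bond orders are of Wiberg's kind, in the IAO basis, at B3LYP-D3(BJ)/def2-SVP. By this count C8-C3 stands at 76% of its change in bond order at the transition state, and C1-C3 stands at 81% of its change in bond order. For the closure by oxygen, C1-O7 stands at 19% of its change in bond order. The carbonyl bond is found with a C8-O7 bond order of 1.25. As to sequence, along the path C8-C3 changes before C1-O7, and along the path C1-O7 lags behind C1-C3. The path has a single stage.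

What does the oxygen carry meanwhile? The analysis assigns a charge of -0.43 e on O7 at the reactant end of the path and a charge of -0.68 e on O7 at the transition state. On the carbinol carbon it assigns a charge of 0.05 e on C1 at the reactant end of the path and a charge of 0.23 e on C1 at the transition state.

Where, then, does the saddle point stand on the path? The three forming and breaking bonds have made 59% of their change in bond order on average. The place of the saddle point: the blind forecast that the transition state would be late does not hold: this is a central transition state.

The energies remain, and they need their convention: the level is M06-2X/def2-TZVP//B3LYP-D3(BJ)/def2-SVP in the gas phase and the energies are given in electronic energy, unless something else is named; a barrier is counted from the minimum at the reactant end of the path. The two ends of the path are separated by a reaction energy in electronic energy between the minima at the two ends of the path at M06-2X/def2-TZVP//B3LYP-D3(BJ)/def2-SVP in the gas phase that comes to 16.3 kcal/mol.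

How high is the climb? Two other functionals come in beforehand: the geometry's own level yields a barrier of 71.5 kcal/mol in electronic energy above the minimum at the reactant end of the path at B3LYP-D3(BJ)/def2-SVP in the gas phase. A second single-point treatment yields a barrier of 70.9 kcal/mol in electronic energy above the minimum at the reactant end of the path at ωB97M-V/def2-TZVP//B3LYP-D3(BJ)/def2-SVP in the gas phase. The value to be judged is a barrier of 71.3 kcal/mol in electronic energy above the minimum at the reactant end of the path at M06-2X/def2-TZVP//B3LYP-D3(BJ)/def2-SVP in the gas phase. The blind forecast of 58.0 kcal/mol for the barrier in electronic energy above the minimum at the reactant end of the path at M06-2X/def2-TZVP//B3LYP-D3(BJ)/def2-SVP in the gas phase lies 13.3 kcal/mol under the calculated value.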